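Let us start with what stands on the board. The reactant is `CC(C)=C[C@](C)(O)C=O`, and with labels it reads `C[C:4](C)=[CH:1][C@:8](C)(O)[CH:2]=O`. C8 is a carbon with four different neighbours: a methyl group, a hydroxyl group, the formyl carbon C2, and the alkene carbon C1. C1 carries one hydrogen and is double-bonded to C4, and C4 bears two methyl groups. So the aldehyde sits on one end of a three-carbon unit, C8, C1, C4, and the double bond sits at the other end.

Now the product, `C[C:4](C)([CH:2]=O)/[CH:1]=[C:8](/C)O`. The formyl group has moved across. C8-C2 breaks, and C4-C2 forms. C4-C1 drops to a single bond, and C8-C1 rises to a double bond. What we draw at the end is an enol at C8, still with its methyl and hydroxyl groups, and a quaternary C4 that holds two methyl groups and the aldehyde. At the saddle point the reacting atoms C2, C8, C1 and C4 form a ring of four atoms. The formyl carbon is the atom that travels, and the three-carbon unit is what it travels over.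

The saddle point and the minima on both sides of it were optimised at B3LYP-D3(BJ)/def2-SVP. Every other level we look at is a single point on those geometries. We need a convention, and we fix it now: energies are given in electronic energy at B3LYP-D3(BJ)/def2-SVP in the gas phase, unless something else is named, and a barrier is counted from the minimum at the reactant end of the path.

What do we want to know? How high is the barrier of this formyl shift? And how far does that number differ when we take the same set of geometries to another level?

We take the shifts in order, beginning with the level that keeps the basis set. Here, set against B3LYP-D3(BJ)/def2-SVP, B3LYP/def2-SVP//B3LYP-D3(BJ)/def2-SVP moves the barrier, counted from the minimum at the reactant end of the path, by 0.1 kcal/mol, which counts as about the same, both in electronic energy in the gas phase. Then we turn to the two levels with the other basis set. For the former of them, set against B3LYP-D3(BJ)/def2-SVP, M06-2X/def2-TZVP//B3LYP-D3(BJ)/def2-SVP raises the barrier, counted from the minimum at the reactant end of the path, by 2.3 kcal/mol, both in electronic energy in the gas phase. For the latter, set against B3LYP-D3(BJ)/def2-SVP, ωB97M-V/def2-TZVP//B3LYP-D3(BJ)/def2-SVP raises the barrier, counted from the minimum at the reactant end of the path, by 4.5 kcal/mol, both in electronic energy in the gas phase.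

With the shifts on the board we can write the barriers themselves beside them, in the same order of levels: on the geometries optimised at B3LYP-D3(BJ)/def2-SVP, the saddle point's and those of the minima on both sides, the barrier in electronic energy above the minimum at the reactant end of the path in the gas phase comes to 51.7 kcal/mol at B3LYP-D3(BJ)/def2-SVP, 51.8 kcal/mol at B3LYP/def2-SVP, 54.0 kcal/mol at M06-2X/def2-TZVP and 56.1 kcal/mol at ωB97M-V/def2-TZVP.

That leaves the other end of the path. How does the enol aldehyde lie against the reactant? At the geometry's own level the calculation finds a reaction energy of -7.8 kcal/mol in electronic energy between the minima at the two ends of the path at B3LYP-D3(BJ)/def2-SVP in the gas phase. The next level in our order has a reaction energy of -7.3 kcal/mol in electronic energy between the minima at the two ends of the path at B3LYP/def2-SVP//B3LYP-D3(BJ)/def2-SVP in the gas phase. After it we write a reaction energy of -6.1 kcal/mol in electronic energy between the minima at the two ends of the path at M06-2X/def2-TZVP//B3LYP-D3(BJ)/def2-SVP in the gas phase. The remaining entry is a reaction energy of -6.1 kcal/mol in electronic energy between the minima at the two ends of the path at ωB97M-V/def2-TZVP//B3LYP-D3(BJ)/def2-SVP in the gas phase.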